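`C[Si](C)(C)C[C:9]1=[C:3](C)[CH2:1][N:8]=[N:2][CH2:5]1>>C[Si](C)(C)C[C:9]([C:3](C)=[CH2:1])=[CH2:5].[N:2]#[N:8]`

`C[C:3]1=[C:9](F)[CH2:5][N:2]=[N:8][CH2:1]1>>C[C:3]([C:9](F)=[CH2:5])=[CH2:1].[N:2]#[N:8]`

One class holds both reactions shown: taken from left to right as drawn, either one is a retro-Diels-Alder loss of dinitrogen from a 3,6-dihydropyridazine to a diene.

One swap separates the two structures: C9 carries a (trimethylsilyl)methyl group in the (trimethylsilyl)methyl member and a fluorine atom in the fluoro member. Left-hand side, each case: one molecule, a six-membered ring with two adjacent nitrogens. Right-hand side, each case: two molecules, an open-chain diene and dinitrogen. The labels are the same in both members, and one bond list does for the pair. Gone on the right: C5-N2 and C1-N8, the two links between the nitrogens and carbon. C5-C9 rises to a double bond, and C3-C1 rises to a double bond as well; C9-C3 drops to a single bond; N8-N2 rises to a triple bond. Now the changed group. C9 is itself an atom whose bonds change, and the group sits directly on it on both sides of each reaction. On the left C9 is a ring carbon, bonded to C5, the carbon attached to N2. On the right C9 is an inner carbon of the diene, with C5 as its methylene end. In the (trimethylsilyl)methyl member a methylene carbon is bonded to C9, and silicon stands one atom out from there; in the fluoro member the fluorine is bonded to C9 directly.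

Both reaction energies are defined alike: the difference between the separate, relaxed molecules of the two sides, with the left-hand side subtracted; at neither level is a structure relaxed again: reactants and products stand as optimised at B3LYP-D3(BJ)/def2-SVP; the four reaction energies are electronic energies, computed for the gas phase; lower means further towards the negative; at 1.0 kcal/mol or less apart, two reaction energies are too close to call.

Taken at M06-2X/def2-TZVP, the reaction energy is -34.7 kcal/mol in the (trimethylsilyl)methyl member's case and -39.9 kcal/mol in the fluoro member's: a difference of 5.2 kcal/mol, and the fluoro member lies lower.

The reaction energies at ωB97M-V/def2-TZVP are -33.6 kcal/mol (the (trimethylsilyl)methyl member) and -38.9 kcal/mol (the fluoro member); the two differ by 5.3 kcal/mol, with the fluoro member the lower.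

The fluoro member's reaction energy less the (trimethylsilyl)methyl member's equals the energy of an exchange on paper, in which the fluoro member's reaction runs forwards and the (trimethylsilyl)methyl member's backwards.

On going from M06-2X/def2-TZVP to ωB97M-V/def2-TZVP the reaction energy of the (trimethylsilyl)methyl member shifts by +1.1 kcal/mol, the one of the fluoro member by +1.0 kcal/mol; the difference between the two changes by 0.1 kcal/mol, from -5.2 kcal/mol to -5.3 kcal/mol.

For this class the count runs over 315 pairs, which draw on 253 reactions: the median shift of a reaction energy is 1.2 kcal/mol in size, the median change of a difference 0.3 kcal/mol; eight in ten differences change by 0.6 kcal/mol or less; of 227 pairs with a lower member at M06-2X/def2-TZVP, that member is still the lower at ωB97M-V/def2-TZVP in 211, the other one in none, and the call is too close in 16; this pair is one of the pairs counted for the class.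

If a pair is a new one of this class, carry the difference at M06-2X/def2-TZVP over unchanged; eight times out of ten the difference at ωB97M-V/def2-TZVP lies within 0.6 kcal/mol of that; in 211 of the 227 ranked pairs the lower member stays the same; one reaction energy alone shifts by 1.2 kcal/mol in the median, at least double the 0.3 kcal/mol of a difference; the 0.6 kcal/mol reflects how the differences scatter, not how accurate either level is.

For this pair the rule is off by 0.1 kcal/mol, a miss within the 0.6 kcal/mol that covers eight pairs in ten; and the fluoro member keeps the lower reaction energy from M06-2X/def2-TZVP to ωB97M-V/def2-TZVP.

How often such an estimate holds was counted on some computed cases of the class; for further cases it may hold less often.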